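In `O=[c:1]1[o:8][n:5][c:4](-[c:3]2ccc(-c3ccccc3F)nc2)[o:9]1>>O=[C:1]=[O:8].Fc1ccccc1-c1cc[c:3]([N:5]=[C:4]=[O:9])cn1` the bonds to be made and broken are these: C3-N5 forms, and C3-C4, N5-O8 and C1-O9 break. The step drawn here, read from left to right, is a loss of carbon dioxide from a dioxazolone to an isocyanate (the Lossen type).

The reactant, `O=[c:1]1[o:8][n:5][c:4](-[c:3]2ccc(-c3ccccc3F)nc2)[o:9]1`, is built from three rings. The one that reacts has five members: C1, O8, N5, C4 and O9, closed by the bond from O9 back to C1. C1 is the carbonyl carbon of that ring: it carries an oxygen outside the ring and stands between the two ring oxygens, O8 and O9. N5 stands between O8 and C4 and carries neither hydrogen nor any other group. C4 stands between N5 and O9, and its one substituent is C3. C3 is a carbon of a pyridine ring, with one carbon between it and the ring nitrogen. The ring carbon across from C3, which is bonded to that ring nitrogen, carries a phenyl ring with a fluorine on the carbon beside the link. These two outer rings have no bond among the changes drawn.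

One product is carbon dioxide, `O=[C:1]=[O:8]`, in which O8-C1 rises to a double bond and C1 bears two doubly bonded oxygens. The other product is `[O:9]=[C:4]=[N:5][c:3]1ccc(-c2ccccc2F)nc1`. Here the five-membered ring is gone, C3 bears N5 in place of C4, and C4-O9 rises to a double bond. C4 now bears only N5 and O9, each by a double bond.

Gas phase, electronic energies, barriers from the reactant at its lowest located minimum; the geometries come from B3LYP-D3(BJ)/def2-SVP. From B3LYP-D3(BJ)/def2-SVP to ωB97M-V/def2-TZVP this step's barrier goes from 41.9 kcal/mol to 44.7 kcal/mol: by +2.8 kcal/mol. The 132 steps of its class computed alike show +3.4 kcal/mol in the median for that change, eight of ten between +2.7 kcal/mol and +4.7 kcal/mol: this step lies inside that span. In eight of ten or more of these steps the class's median, added to the barrier at B3LYP-D3(BJ)/def2-SVP, gave the barrier at ωB97M-V/def2-TZVP to within 1.3 kcal/mol: on a next step of the class computed alike allow for that much. Held against this step: the sum, 45.3 kcal/mol, lies 0.6 kcal/mol from the barrier at ωB97M-V/def2-TZVP, 44.7 kcal/mol: inside the allowance.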